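The bonds to make and break can be read straight off the drawing: `C[C:3](/[CH:6]=[C:7](/c1ccc(C#N)cc1)[CH:9]=[CH2:1])=[C:4]=O>>C[C:3]1=[CH:6][C:7](c2ccc(C#N)cc2)=[CH:9][CH2:1][C:4]1=O`. The step drawn here, read from left to right, is a six-electron ring closure of a dienylketene to a cyclohexa-2,4-dienone.

There is one new connection to make, C4-C1. Nothing is cut outright: no atom leaves, and no hydrogen moves from one carbon to another. The other five changes on the list are changes of bond order along the carbon chain. C4-C3 drops to a single bond. C3-C6 rises to a double bond. C6-C7 drops to a single bond. C7-C9 rises to a double bond. C9-C1 drops to a single bond.

Now for what is in the flask on each side of the arrow. The reactant is an open chain of six carbons, running C4, C3, C6, C7, C9, C1. C4 is the ketene carbon: it carries its oxygen and no hydrogen, and it is double-bonded to C3. C1 at the other end of the chain is a terminal methylene, double-bonded to C9. In the reactant there are three carbon-carbon double bonds, in a row of alternating double and single bonds.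

The product is a cyclic ketone with a six-membered ring made entirely of carbon, and that ring holds two carbon-carbon double bonds. In it, C4 is the carbonyl carbon, joined to C3 on one side and to C1 on the other, and C1 is a ring methylene that keeps both its hydrogens.

The substituents are few. C3, right next to the ketene carbon C4, bears a methyl group. C6 bears one hydrogen and C9 bears one hydrogen. C7 bears a phenyl ring with a cyano group in the para position, and C7 stands between C6 and C9, with C9 as the one carbon separating it from C1. The cyano group itself sits out on that phenyl ring, away from the six chain carbons.

How far has C4-C1 come when the path crosses its saddle point?

A bond's progress is the share made of its change in Wiberg bond order from end to end of the path; the energies, electronic, in the gas phase, at B3LYP-D3(BJ)/def2-SVP, count from the minimum at the reactant end of the path. The barrier comes to 6.4 kcal/mol, the reaction energy to -32.4 kcal/mol. The saddle point in numbers: C4-C1 2.23 Å (bond order 0.26). The forming bond has come 25% of its way at the saddle point; the 94 steps of its class computed alike show a median of 28%, eight of ten between 25% and 29%: this step lies at the lower edge of that span, within a point of its end. Halved at the median of their reaction energies, -28.2 kcal/mol, these steps show a median of 27% at the saddle points of the more downhill half and of 28% in the other half: within a point of each other: in this class the two halves do not part; this step is of the more downhill half. Three classes, computed alike and ordered by their median reaction energies, each with that median and, behind it, the median of how far the bonds have come at its saddle points: 274 steps of the kind a retro-Diels-Alder loss of dinitrogen from a 3,6-dihydropyridazine to a diene: -31.5 kcal/mol, 38%; this step's own class, 94 steps: -28.2 kcal/mol, 28%; 509 steps of the kind a Cope rearrangement: -2.0 kcal/mol, 49%. Within 3 points of the median of this step's class: there lie eight of ten or more of its steps, and so much a next step of the class has to allow for.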